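I start at the reactant end of the path. There are two partners, and I write the reaction down as drawn: `O=C1CC[N+:6](=[CH2:1])[N-:8]1.C[C:3]#[C:7]C1OCCO1>>C[C:3]1=[C:7](C2OCCO2)[CH2:1][N:6]2CCC(=O)[N:8]21`. As drawn, from left to right, this step is a 1,3-dipolar cycloaddition of an azomethine imine to an alkyne.

I take the partners one at a time. The first is `[CH2:1]=[N+:6]1CCC(=O)[N-:8]1`. It is a five-membered ring with two nitrogens bonded to each other. N6 carries the positive charge and a double bond to the methylene carbon C1. N8 carries the negative charge and is bonded to the carbonyl carbon of the ring. Two ring methylene groups link N6 to that carbonyl carbon. So the reacting part is the chain C1, N6, N8: three atoms in a row.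

The second partner is `C[C:3]#[C:7]C1OCCO1`. C3 and C7 share the triple bond. C3 carries a methyl group. C7 carries a ring with two oxygens. That ring looks the same on both sides of the arrow.

Now the bonds. I read them off the drawing. Two bonds form: C1-C7 and N8-C3. C1-N6 drops to a single bond. C7-C3 goes from a triple bond to a double bond. The charges on N6 and N8 are gone on the product side. The methyl-bearing carbon C3 ends up bonded to N8, and the ring-bearing carbon C7 ends up bonded to C1. The product holds a new five-membered ring, and it shares the nitrogen-nitrogen bond with the old one.

That settles the drawing. The height of the step and the timing of the two bonds remain open. I fix my terms now. Unless something else is named, barriers are counted from the complex of the two partners and given in electronic energy, in the gas phase, at B3LYP-D3(BJ)/def2-SVP. The charges are IAO charges and the bond orders are of Wiberg's kind, in the IAO basis.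

I look at C1 and C7, and at N8 and C3. 3% of the way along the stretch of the path in which the bonds change, the electronic energy at B3LYP-D3(BJ)/def2-SVP in the gas phase lies 9.2 kcal/mol above the complex of the two partners; C1-C7 measures 2.63 Å (bond order 0.07), N8-C3 measures 2.68 Å (0.05).

How high is the barrier on the way to C1-C7 and N8-C3? The calculation gives a barrier of 15.0 kcal/mol at B3LYP-D3(BJ)/def2-SVP in the gas phase, in electronic energy, above the complex of the two partners. Beside it stands a barrier of 17.1 kcal/mol at ωB97M-V/def2-TZVP//B3LYP-D3(BJ)/def2-SVP in the gas phase, in electronic energy, above the complex of the two partners.

Where does the transition state for C1-C7 and N8-C3 lie? The transition state lies at 35% of the stretch of the path in which the bonds change.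

As a pair, how far have C1-C7 and N8-C3 changed at the transition state? The two forming bonds have made 28% of their change in bond order at the transition state, on average: by that measure (under 40% early, over 60% late) it is early; where it lies on the way, in per cent of the stretch, is another measure.

Do C1-C7 and N8-C3 change together or one after the other? Along the path N8-C3 lags behind C1-C7. Bond by bond, C1-C7 is half changed at 43% of the stretch of the path in which the bonds change, and N8-C3 is half changed at 64% of that stretch. Along the path the bonds change in one stage.

I return to C1-C7 and N8-C3. 74% of the way along the stretch of the path in which the bonds change, the electronic energy at B3LYP-D3(BJ)/def2-SVP in the gas phase lies 7.2 kcal/mol below the complex of the two partners; C1-C7 measures 1.58 Å (bond order 0.91), N8-C3 measures 1.92 Å (0.67). At 74% of that stretch the path is not yet at its end: the energy there lies 43.5 kcal/mol above the minimum at the product end of the path. The step comes with a -50.7 kcal/mol reaction energy at B3LYP-D3(BJ)/def2-SVP in the gas phase, in electronic energy, between the minima at the two ends of the path.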